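`[NH:1]=[CH2:4].O[NH:9][CH:7]1C[CH2:2]1`

Notes for later, one step at a time. Start with the ring of reacting atoms: at the saddle point N1, C4, C2, C7, N9 and H9 form a ring of six, and the reaction as drawn is `[NH:1]=[CH2:4].O[NH:9][CH:7]1C[CH2:2]1>>O/[N:9]=[CH:7]\C[CH2:2][CH2:4][NH2:1]`. A carbon-carbon bond forms, a hydrogen-nitrogen bond forms, a carbon-carbon bond breaks, a hydrogen-nitrogen bond breaks, a carbon-nitrogen single bond becomes a double bond and a carbon-nitrogen double bond becomes a single bond: this step and the other members of its class, steps that start from two molecules, taken from a public data set and computed anew, share this pattern of bonds. The sorting looks at the changing bonds and at which of them share an atom, at nothing beyond in the molecules; the members hold up to 10 non-hydrogen atoms.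

One molecule is methanimine: N1 carries one hydrogen besides its double bond to C4, and C4 is a methylene end. The other molecule is a cyclopropane with a hydroxylamine unit on it. Its three-membered ring is made of C7, C2 and one unlabelled methylene carbon. C7 carries one hydrogen and N9, C2 carries two hydrogens, and N9 bears H9 and a hydroxyl group. In the step, C2-C7 breaks, which opens the three-membered ring, and C4-C2 forms, which joins the methylene end of the imine to C2. At the two nitrogens, N9-H9 breaks and N1-H9 forms. C7-N9 rises to a double bond and C4-N1 drops to a single bond. The product is an open-chain oxime with an amino group at its far end: N1 now bears two hydrogens, C4 and C2 are neighbouring methylene carbons in the chain between N1 and C7, and N9 bears the hydroxyl group alone.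

Measured from the separated molecules, the two barriers share one level, B3LYP-D3(BJ)/def2-SVP, which also gave geometries and harmonic frequencies; each gas counts as ideal, 1 atm, 298.15 K; in this class two molecules meet at the saddle point. Three terms lead from the electronic barrier to the free energy of activation: zero-point energy, thermal enthalpy, and minus the temperature times the entropy, each as a change. A correction of +10.1 kcal/mol leads from this step's barrier of 27.5 kcal/mol in electronic energy to 37.6 kcal/mol in free energy. At the saddle point the two partners travel and tumble as one body; the free motion that is lost shows in the entropy term, +12.4 kcal/mol by itself. 91 steps counted for the class: a median correction of +10.5 kcal/mol, four in five between +8.4 kcal/mol and +11.7 kcal/mol; this step's correction lies inside that range. An estimate for a further step of the class: its electronic barrier and 10.5 kcal/mol on top, give or take 2.1 kcal/mol; at least four counted steps in five bear that out. The rule's answer for this step is 38.0 kcal/mol, the calculated barrier 37.6 kcal/mol; they part by 0.4 kcal/mol: inside the margin. With the geometries unchanged, a better level, ωB97M-V/def2-TZVP, gives this step an electronic barrier of 38.8 kcal/mol.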